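`[F:7][C:3][F:6].O=[N+]([O-])c1ccc([C:4]#[C:2]c2ccccc2)cc1>>O=[N+]([O-])c1ccc([C:4]2=[C:2](c3ccccc3)[C:3]2([F:7])[F:6])cc1`

`[F:7][C:3][F:6].COC(OC)[C:4]#[C:2]c1ccccc1>>COC(OC)[C:4]1=[C:2](c2ccccc2)[C:3]1([F:7])[F:6]`

The two reactions shown share their class: either one, taken from left to right as drawn, is an addition of a singlet carbene to an alkyne (a cyclopropene forms).

Same in both: the left-hand partner is the carbene, C3 carrying F6 and F7, and the alkyne has C4 triple-bonded to C2, with a phenyl ring on C2. Left-hand side of each reaction: two separate molecules, the carbene and an alkyne. Right-hand side of each: one molecule with a three-membered ring. Its ring atoms are C2, C3 and C4, in both members. Two new bonds to note, the same pair in both: C3-C4 forms and C3-C2 forms. No bond drawn on the left is gone. C4-C2 is drawn triple on the left and double on the right. C3 has two drawn neighbours on the left, F6 and F7, and four on the right, with C2 and C4 added.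

The one changed group is the substituent on C4. In the 4-nitrophenyl member it is a benzene ring bonded to C4 through one ring carbon, with the nitro group on the ring carbon opposite. In the dimethoxymethyl member it is a single carbon bonded to C4, carrying one hydrogen and two methoxy groups. Either group sits directly on C4, an atom whose bonds change. On the left that makes it a substituent on the alkyne end opposite C2; on the right, a substituent on a ring atom of the new ring.

Either member's reaction energy is a difference between the separate, relaxed molecules of the two sides: right-hand side less left-hand side; the same structures, those optimised at B3LYP-D3(BJ)/def2-SVP, are used at both levels; reaction energies are ranked with their signs, the more negative being the lower, and not ranked at 1.0 kcal/mol or less apart; the four reaction energies are electronic energies, computed for the gas phase.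

At B3LYP-D3(BJ)/def2-SVP the 4-nitrophenyl member shows a reaction energy of -56.6 kcal/mol, the dimethoxymethyl member one of -61.5 kcal/mol; the difference comes to 4.9 kcal/mol, and the lower value belongs to the dimethoxymethyl member.

The 4-nitrophenyl member has a reaction energy of -50.9 kcal/mol at ωB97M-V/def2-TZVP, the dimethoxymethyl member one of -54.2 kcal/mol: a difference of 3.3 kcal/mol, and the dimethoxymethyl member lies lower.

The difference, the dimethoxymethyl member's reaction energy less the 4-nitrophenyl member's, is what a formal exchange would cost or give: the dimethoxymethyl member's reaction forwards together with the 4-nitrophenyl member's backwards.

From B3LYP-D3(BJ)/def2-SVP to ωB97M-V/def2-TZVP, +5.7 kcal/mol is the shift of the 4-nitrophenyl member's reaction energy and +7.3 kcal/mol that of the dimethoxymethyl member's; the difference was -4.9 kcal/mol and becomes -3.3 kcal/mol: a change of 1.6 kcal/mol.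

In this class, where 177 pairs of 135 reactions are counted, this change of level shifts a reaction energy by 6.2 kcal/mol and the difference within a pair by 0.3 kcal/mol, median sizes; in eight pairs out of ten the difference changes by at most 0.8 kcal/mol; of 79 pairs with a lower member at B3LYP-D3(BJ)/def2-SVP, that member is still the lower at ωB97M-V/def2-TZVP in 61, the other one in none, and the call is too close in 18; that count includes this pair.

For one more pair from the class, estimate the difference at ωB97M-V/def2-TZVP by the one at B3LYP-D3(BJ)/def2-SVP; eight times out of ten the two lie within 0.8 kcal/mol; in 61 of the 79 ranked pairs the lower member stays the same; single reaction energies are shifted at least twice as much, 6.2 kcal/mol against 0.3 kcal/mol in the median; agreement between the two settings is counted; the accuracy of either level is a separate matter.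

The rule, applied to this pair, misses by 1.6 kcal/mol, outside the 0.8 kcal/mol allowed; and the dimethoxymethyl member keeps the lower reaction energy from B3LYP-D3(BJ)/def2-SVP to ωB97M-V/def2-TZVP.

How often such an estimate holds was counted on some computed cases of the class; for further cases it may hold less often.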